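Two bonds have to form and one has to break in `[CH:2]#[CH:3].CC(C)[S:1][OH:9]>>CC(C)[S@@:1]([CH:3]=[CH2:2])=[O:9]`. C2-H9 forms, C3-S1 forms, and O9-H9 breaks. H9 leaves O9 and lands on C2, while S1 takes C3, the other carbon of the alkyne `[CH:2]#[CH:3]`. S1 keeps the isopropyl group and O9 on both sides of the arrow, and C2 and C3 stay bonded to each other. The five atoms S1, O9, H9, C2 and C3 are the reacting centres.

The step drawn here, read from left to right, is a syn addition of a sulfenic acid to an alkyne over five centres, giving the vinyl sulfoxide.

How high is the saddle point of this step, and how many different numbers can carry the name of its barrier? What happens to the height when the kind of energy changes, when the method changes, and when a continuum surrounds the molecules?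

The level is ωB97M-V/def2-TZVP//B3LYP-D3(BJ)/def2-SVP in the gas phase, the energies are given in electronic energy and a barrier is counted from the separated molecules, unless something else is named. In the calculation, the step has to pass a barrier that comes to 13.0 kcal/mol in electronic energy above the separated molecules at ωB97M-V/def2-TZVP//B3LYP-D3(BJ)/def2-SVP in the gas phase.

What becomes of that height once the vibrations of the nuclei enter? With the zero-point term included, the step has a barrier that comes to 12.0 kcal/mol in electronic energy with zero-point energy above the separated molecules at ωB97M-V/def2-TZVP//B3LYP-D3(BJ)/def2-SVP in the gas phase. The next kind of energy is enthalpy, and there the step has a barrier that comes to 11.0 kcal/mol in enthalpy above the separated molecules at ωB97M-V/def2-TZVP//B3LYP-D3(BJ)/def2-SVP in the gas phase.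

The free energy of activation is the Gibbs energy of the saddle point minus that of the starting molecules, each taken at a stated temperature and standard state. For this step the calculation arrives at a barrier that comes to 22.0 kcal/mol in free energy (harmonic, 1 atm) above the separated molecules at ωB97M-V/def2-TZVP//B3LYP-D3(BJ)/def2-SVP in the gas phase. The low modes can be treated in another way, and that treatment brings a barrier that comes to 22.2 kcal/mol in free energy (low modes after Grimme, 1 atm) above the separated molecules at ωB97M-V/def2-TZVP//B3LYP-D3(BJ)/def2-SVP in the gas phase. The other standard state brings a barrier that comes to 20.1 kcal/mol in free energy (harmonic, 1 M) above the separated molecules at ωB97M-V/def2-TZVP//B3LYP-D3(BJ)/def2-SVP in the gas phase. With the low modes treated in that same other way, the step has a barrier that comes to 20.3 kcal/mol in free energy (low modes after Grimme, 1 M) above the separated molecules at ωB97M-V/def2-TZVP//B3LYP-D3(BJ)/def2-SVP in the gas phase.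

Does the height depend on the method when the structures stay as they are? With the saddle point and the minima on both sides kept as optimised at B3LYP-D3(BJ)/def2-SVP, the barrier in electronic energy above the separated molecules in the gas phase comes to 7.6 kcal/mol at B3LYP-D3(BJ)/def2-SVP, 4.8 kcal/mol at PBE0-D3(BJ)/def2-SVP, 5.0 kcal/mol at PBE0-D3(BJ)/def2-TZVP and 13.0 kcal/mol at ωB97M-V/def2-TZVP. Set against the geometry's own level, in electronic energy in the gas phase, the change from B3LYP-D3(BJ)/def2-SVP to PBE0-D3(BJ)/def2-SVP//B3LYP-D3(BJ)/def2-SVP lowers the barrier, counted from the separated molecules, by 2.8 kcal/mol. In the same comparison, in electronic energy in the gas phase, the change from B3LYP-D3(BJ)/def2-SVP to PBE0-D3(BJ)/def2-TZVP//B3LYP-D3(BJ)/def2-SVP lowers the barrier, counted from the separated molecules, by 2.6 kcal/mol.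

What does a surrounding continuum do to the barrier? Three treatments are at hand. With the first, the barrier, counted from the separated molecules, rises by 3.2 kcal/mol on the way from the gas phase into a conductor-like polarizable continuum model of acetonitrile, at B3LYP-D3(BJ)/def2-SVP, in electronic energy. With a second treatment of the same solvent, the barrier, counted from the separated molecules, rises by 2.4 kcal/mol on the way from the gas phase into the SMD (solvation model based on density) continuum model of acetonitrile, at B3LYP-D3(BJ)/def2-SVP, in electronic energy. In the third case, the barrier, counted from the separated molecules, rises by 1.9 kcal/mol on the way from the gas phase into a conductor-like polarizable continuum model of toluene, at B3LYP-D3(BJ)/def2-SVP, in electronic energy.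

Where does the step lead? It ends at the vinyl sulfoxide `C=C[S@@](=O)C(C)C`. The path has a reaction energy of -21.5 kcal/mol in electronic energy between the minima at the two ends of the path at B3LYP-D3(BJ)/def2-SVP in the gas phase. The step shows a reaction energy of -27.1 kcal/mol in electronic energy between the minima at the two ends of the path at ωB97M-V/def2-TZVP//B3LYP-D3(BJ)/def2-SVP in the gas phase.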